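Notes on this one, for later. In the ketene `CO[C:8](C)=[C:9]=O`, C8 carries a methoxy group and a methyl group and is double-bonded to C9, and C9 carries the terminal oxygen. In the aldehyde `[O:7]=[CH:3]C(F)F`, C3 carries a hydrogen and a difluoromethyl group and is double-bonded to O7. The product `CO[C@@:8]1(C)[C:9](=O)[O:7][C@@H:3]1C(F)F` contains a four-membered ring of three carbons and one oxygen. Reading the labels off the drawing, C8-C3 forms and C9-O7 forms. C8-C9 drops to a single bond, and C3-O7 drops to a single bond. C9 keeps its own oxygen, now a carbonyl oxygen on the ring.

What does it cost to bring these two molecules to the saddle point? How far does that number differ from one level to another, and which way does each level shift it?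

The saddle point and the minima on both sides were optimised at B3LYP-D3(BJ)/def2-SVP, and every other level here is a single point on those geometries. The level is B3LYP-D3(BJ)/def2-SVP in the gas phase and the energies are given in electronic energy, unless something else is named; a barrier is counted from the separated molecules.

Shifts come first, one level name after another. The opening pair shares a name in front of the slash, and for the first of them, set against B3LYP-D3(BJ)/def2-SVP, B3LYP/6-31G(d)//B3LYP-D3(BJ)/def2-SVP raises the barrier, counted from the separated molecules, by 5.5 kcal/mol, both in electronic energy in the gas phase. Its partner carries the basis set of the geometry's own level, and there, set against B3LYP-D3(BJ)/def2-SVP, B3LYP/def2-SVP//B3LYP-D3(BJ)/def2-SVP raises the barrier, counted from the separated molecules, by 7.0 kcal/mol, both in electronic energy in the gas phase. On to a third name: set against B3LYP-D3(BJ)/def2-SVP, PBE0-D3(BJ)/def2-TZVP//B3LYP-D3(BJ)/def2-SVP raises the barrier, counted from the separated molecules, by 2.1 kcal/mol, both in electronic energy in the gas phase. A fourth name carries the basis set of the third, and for it, set against B3LYP-D3(BJ)/def2-SVP, ωB97M-V/def2-TZVP//B3LYP-D3(BJ)/def2-SVP raises the barrier, counted from the separated molecules, by 5.0 kcal/mol, both in electronic energy in the gas phase. The last name comes with a basis set of its own: set against B3LYP-D3(BJ)/def2-SVP, ωB97X-D/6-311+G(d,p)//B3LYP-D3(BJ)/def2-SVP raises the barrier, counted from the separated molecules, by 6.5 kcal/mol, both in electronic energy in the gas phase.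

As for the height of the climb itself, in the same order, the barrier in electronic energy above the separated molecules in the gas phase, always with the saddle point and the minima on both sides as optimised at B3LYP-D3(BJ)/def2-SVP, comes to 8.7 kcal/mol at B3LYP-D3(BJ)/def2-SVP, 14.2 kcal/mol at B3LYP/6-31G(d), 15.7 kcal/mol at B3LYP/def2-SVP, 10.8 kcal/mol at PBE0-D3(BJ)/def2-TZVP, 13.7 kcal/mol at ωB97M-V/def2-TZVP and 15.2 kcal/mol at ωB97X-D/6-311+G(d,p).

Now the other end of the step, the separate ketene and aldehyde against the four-membered ring. How much energy lies between them at each level, taken in the same order? The geometry's own level comes out with a reaction energy in electronic energy between the separate, relaxed molecules of the two sides at B3LYP-D3(BJ)/def2-SVP in the gas phase that comes to -46.7 kcal/mol. The first of the opening pair gives a reaction energy in electronic energy between the separate, relaxed molecules of the two sides at B3LYP/6-31G(d)//B3LYP-D3(BJ)/def2-SVP in the gas phase that comes to -41.1 kcal/mol. Its partner gives a reaction energy in electronic energy between the separate, relaxed molecules of the two sides at B3LYP/def2-SVP//B3LYP-D3(BJ)/def2-SVP in the gas phase that comes to -40.8 kcal/mol. The third name comes out with a reaction energy in electronic energy between the separate, relaxed molecules of the two sides at PBE0-D3(BJ)/def2-TZVP//B3LYP-D3(BJ)/def2-SVP in the gas phase that comes to -49.2 kcal/mol. The fourth name gives a reaction energy in electronic energy between the separate, relaxed molecules of the two sides at ωB97M-V/def2-TZVP//B3LYP-D3(BJ)/def2-SVP in the gas phase that comes to -47.6 kcal/mol. The closing entry for this ring is a reaction energy in electronic energy between the separate, relaxed molecules of the two sides at ωB97X-D/6-311+G(d,p)//B3LYP-D3(BJ)/def2-SVP in the gas phase that comes to -46.8 kcal/mol.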